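We put up `O=[CH:1]/[N:11]=[CH:2]/O>>O[C:2]#[N:11].O=[CH2:1]` as the first reaction and `O=[CH:4][CH2:12][CH2:10][CH:3]=O>>[CH2:12]=[CH2:10].O=[CH:4][CH:3]=O` as the second reaction. When a formyl-bearing imine breaks up into cyanic acid and formaldehyde, and butanedial breaks up into ethylene and glyoxal, how close do the two barriers lie in electronic energy, and which is the higher in free energy?

Let us read the first reaction off the board, atom by atom. Its starting molecule is a short open chain of five heavy atoms. At one end stands a formyl group, whose carbon is C1, with a double-bonded oxygen and a hydrogen of its own. C1 is joined by a single bond to N11. N11 is joined by a double bond to C2. C2 carries a hydroxyl group and the hydrogen H2.

Now we follow H2 with the pen. It leaves C2 and lands on C1: C2-H2 breaks and C1-H2 forms. In the same step C1-N11 breaks, and the formyl carbon departs with its own hydrogen and H2 as formaldehyde. On the other side of the broken link stand N11 and C2, with the hydroxyl group still on C2. C2-N11 rises to a triple bond, and that fragment is cyanic acid. The reacting atoms C1, N11, C2 and H2 form a ring of four atoms at the transition state. The hydrogen on the hydroxyl oxygen stays where it is, and so does the hydrogen that C1 carries from the start. What we have at the end and lacked at the start is a carbon-nitrogen triple bond and a carbon bearing two hydrogens and a double-bonded oxygen.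

Now the second reaction. Its starting molecule is butanedial, a straight chain of four carbons with an aldehyde group at each end. C4 and C3 are the aldehyde carbons, each with a double-bonded oxygen and a hydrogen. C12 and C10 are the methylene carbons in the middle of the chain: C12 is joined to C4, C10 is joined to C3, and C12 is joined to C10.

Here the pen moves between carbons alone. C3-C4 forms, joining the two aldehyde carbons. C3-C10 breaks and C12-C4 breaks in the same step. The two methylene carbons leave as ethylene, and C10-C12 rises to a double bond. The two aldehyde carbons, now neighbours, make up glyoxal, each keeping its oxygen and its hydrogen. The reacting atoms C3, C4, C10 and C12 form a ring of four atoms at the transition state. Every hydrogen stays on the carbon that carries it at the start. What we have at the end and lacked at the start is a carbon-carbon double bond in ethylene and a direct link between two aldehyde carbons in glyoxal.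

Now we set the two drawings next to each other. Neither starting molecule holds a ring as drawn. Each reaction forms one new bond and breaks two, and in each a further bond between atoms that stay joined rises in order. In each an aldehyde carbon picks up a new partner: a hydrogen in the first reaction, the other aldehyde carbon in the second reaction. Every carbon-oxygen bond is drawn the same at both ends of both reactions.

The drawings also part in plenty of ways. The first reaction has a nitrogen in its chain, a hydroxyl group and one formyl group; the second reaction has a chain of carbons alone and two aldehyde groups. The first reaction ends with a triple bond, the second reaction with a new double bond in ethylene. We write beside the two drawings that one or more of the bonds that form or break in the first reaction end at a hydrogen atom, in the second reaction none does; both start from one molecule and end as more than one; the two are paired because their electronic barriers lie within 5.0 kcal/mol, their heavy atoms within three, they share no molecule and are not of one class.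

All barriers here stand at ωB97M-V/def2-TZVP on geometries from B3LYP-D3(BJ)/def2-SVP in the gas phase; each barrier is counted from the minimum at the reactant end of the path. A frequency calculation at B3LYP-D3(BJ)/def2-SVP gives the zero-point and thermal terms; the temperature is 298.15 K. For the first reaction, in kcal/mol: 87.6 in electronic energy, 83.1 with zero-point energy, 83.1 as an enthalpy, 83.1 as a free energy (harmonic, 1 atm), 83.1 as a free energy (low modes after Grimme, 1 M). The second reaction's barrier in kcal/mol: electronic energy 87.8; with zero-point energy 85.2; enthalpy 85.1; free energy (harmonic, 1 atm) 85.2; free energy (low modes after Grimme, 1 M) 85.1. Moving the standard state from 1 atm to 1 M leaves both free-energy barriers as they are: in each reaction one species goes in and one saddle point comes out. The low modes' treatment after Grimme moves the first reaction's barrier by about 0.0 and the second's by about -0.2 kcal/mol in the last step, apart from the standard state.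

In electronic energy the two barriers lie within 1.0 kcal/mol of each other; in free energy (low modes after Grimme, 1 M) the second reaction's is the higher by 2.0 kcal/mol. Zero-point energy changes the first reaction's barrier less the second's by -1.9, the step to enthalpy by +0.1, the step to free energy by -0.1 and the last step by +0.1 kcal/mol: -1.8 kcal/mol in all, from -0.2 kcal/mol in electronic energy to -2.0 kcal/mol in free energy (low modes after Grimme, 1 M); a plus raises the first reaction's barrier against the second's. Of the four steps zero-point energy moves the gap most; among pairs of this kind (a hydrogen at the changing bonds in one reaction alone; both from one molecule to more than one) chosen as this one is, computed alike, in which one step leads at all, it is that step in 81 of every 100. Adding zero-point energy moves the first reaction's barrier by -4.5 and the second reaction's by -2.6 kcal/mol: the first reaction's step is the lower.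

Back on the board, C2-H2, the bond that breaks at H2, sits on the carbon that carries the hydroxyl group, with N11 between that carbon and the formyl carbon C1. The drawings show three bonds to hydrogen at the start of the first reaction and six at the start of the second. Above 2,500 cm-1 the first reaction has three modes in the reactant and two at the saddle point, the second six and six; in both the first count equals the number of bonds to hydrogen atoms; the first reaction has one such mode fewer at its saddle point and one bond to hydrogen that breaks, C2-H2; the second reaction has none fewer and none that breaks. The first reaction's zero-point step has -4.1 from the modes above 2,500 cm-1 and -0.4 kcal/mol from all other modes together, the second's +0.9 and -3.5 kcal/mol: the part of the modes above 2,500 cm-1 is the lower in the first reaction. The zero-point step is the lower where a hydrogen is among the atoms whose bonds form or break, as in 82 of 100 pairs of this kind; here every pair of the kind is counted, whichever step leads, and only the two zero-point steps are compared. In the first reaction one stretch of a bond to hydrogen, a mode above 2,500 cm-1, is there in the reactant and not at the saddle point: that of the bond that breaks; its zero-point energy comes off the barrier; all other modes together close again 3.1 kcal/mol of the gap of 5.0 kcal/mol that the modes above 2,500 cm-1 put between the two zero-point steps.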